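`CC[C:6]#[N+:1][CH2-:3].C[Se][CH:8]=[CH2:7]>>CC[C:6]1=[N:1][CH2:3][C@H:8]([Se]C)[CH2:7]1`

`CC[C:6]#[N+:1][CH2-:3].C1CC1[CH:8]=[CH2:7]>>CC[C:6]1=[N:1][CH2:3][C@@H:8](C2CC2)[CH2:7]1`

Each of the two reactions drawn here, read from left to right, is a 1,3-dipolar cycloaddition of a nitrile ylide to an alkene.

The ylide is the same in the methylseleno member and the cyclopropyl member: a three-atom chain of C6, N1 and C3, with an ethyl group on C6, a positive charge on N1 and a negative charge on C3, which is a methylene end. C6 and N1 are joined by a triple bond as drawn. The partner in each case is a terminal alkene, with a bare methylene end at C7 double-bonded to C8. Both reactions make the same two new bonds: C6-C7 forms and C3-C8 forms. No bond breaks as drawn; C7-C8 drops to a single bond, and the triple bond of the ylide ends up as a carbon-nitrogen double bond in the ring. The one group that changes stands on C8, an atom that gains a bond. In the methylseleno member it is a methyl group held through selenium, with selenium attached directly to C8. In the cyclopropyl member it is a cyclopropyl ring, attached to C8 through one ring carbon. Each product is a five-membered ring of four carbons and one nitrogen, a cyclic imine. The ethyl group stays on C6, and the changed group stays on C8.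

The barriers are given in electronic energy, in the gas phase; either member's barrier starts from the separated molecules; the energies at both levels rest on the geometries optimised at B3LYP-D3(BJ)/def2-SVP; a gap is called only where it is larger than 1.0 kcal/mol.

The methylseleno member comes to a barrier of 2.3 kcal/mol at B3LYP-D3(BJ)/def2-SVP, the cyclopropyl member to one of 4.7 kcal/mol; the methylseleno member's is the lower by 2.4 kcal/mol.

At ωB97M-V/def2-TZVP the calculation gives 4.6 kcal/mol for the methylseleno member and 7.4 kcal/mol for the cyclopropyl member: the two lie 2.8 kcal/mol apart, and the methylseleno member has the lower barrier.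

The change from B3LYP-D3(BJ)/def2-SVP to ωB97M-V/def2-TZVP moves the methylseleno member's barrier by +2.3 kcal/mol and the cyclopropyl member's by +2.7 kcal/mol; taken as the cyclopropyl member's barrier less the methylseleno member's, the gap is +2.4 kcal/mol at B3LYP-D3(BJ)/def2-SVP and +2.8 kcal/mol at ωB97M-V/def2-TZVP, a move of 0.4 kcal/mol.

Among 84 counted pairs that 96 reactions of the class form, a gap moves by 0.2 kcal/mol in the median where a barrier moves by 2.8 kcal/mol (sizes alone), and by 0.5 kcal/mol or less in eight pairs of ten; the order that is called at B3LYP-D3(BJ)/def2-SVP, in 57 pairs, stands at ωB97M-V/def2-TZVP in 56, is turned round in none and is too close to call in 1; the class's count takes in this pair too.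

If a further pair of this class is in question, the gap at ωB97M-V/def2-TZVP is usually found within 0.5 kcal/mol of the gap at B3LYP-D3(BJ)/def2-SVP; a barrier by itself moves by 2.8 kcal/mol in the median, at least twice as far as a gap (0.2 kcal/mol); these numbers leave aside how near either level comes to the truth.

Worked on this pair: a move of 0.4 kcal/mol, within the allowance of 0.5 kcal/mol; the order of the two holds, with the methylseleno member the lower at B3LYP-D3(BJ)/def2-SVP as at ωB97M-V/def2-TZVP.

How often such an estimate holds was counted on some computed cases of the class; for further cases it may hold less often.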